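The drawn reaction puts the groups on view: `O=[C:1](/C=C/C=C/c1ccccc1)/[CH:8]=[CH:6]/c1ccccc1.OCC[S-:7]>>[O-][C:1](/C=C/C=C/c1ccccc1)=[CH:8]/[C@@H:6](c1ccccc1)[S:7]CCO`

C6 carries a phenyl ring and a hydrogen, and a double bond joins it to C8. C8 carries a hydrogen and is bonded to C1, the carbonyl carbon. C1 also bears a chain of two carbon-carbon double bonds with a phenyl ring on its terminal carbon. In the hydroxyethanethiolate, S7 holds the negative charge, and a two-carbon chain links it to a hydroxyl group.

The reaction is a conjugate addition of a thiolate to an unsaturated carbonyl compound.

Which bonds change between the two sides? C6-S7 forms, C8-C6 and the carbonyl bond at C1 each drop to a single bond and C1-C8 becomes double. In the product the formal negative charge stands on the oxygen attached to C1. The origin of the energies and coordinates is the neural network potential OrbMol v2. The potential was built to copy ωB97M-V/def2-TZVPD. Energies and geometries both carry a correction from a small network trained on similar steps at the potential's target DFT level.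

How near does S7 lie to C6 in the transition state? The computed structure shows C6-S7 at 2.40 Å in the transition structure, beside C6-S7 measuring 1.95 Å at the product end.

What is the state of the bonds in that structure? In what comes next, the charges and the Wiberg bond orders come from GFN2-xTB. The bonds in question show a C6-S7 bond order of 0.37 at the saddle, a C8-C6 bond order of 1.46 and a C1-C8 bond order of 1.22.

Which partner gives electrons in that structure? The hydroxyethanethiolate has given up electron density at the saddle point, and the substrate has taken up electron density at the transition state.

How high does the barrier lie, and where does the step finish? For what comes next, gas-phase electronic energy is meant, counted from the two partners' complex. The calculation finds an activation barrier of 11.4 kcal/mol. The step closes with a 9.4 kcal/mol reaction energy, between the two end minima. Just one starting arrangement and conformer of the partners was followed. The drawing leaves out a hydrogen bond from a hydroxyl hydrogen to S7, present at all three points. In one direction, forward or back, the barrier is near the error of the method. The saddle point lies below the separated partners.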